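How high is the barrier in this step? Look at the reaction as drawn: `C(=O)(/[CH:7]=[CH:3]/c1ccccc1O)NCCC1CCN(Cc2ccccc2)CC1.[cH:9]1o[cH:2][cH:4][cH:6]1>>c1c(c(ccc1)O)[C@@H:3]1[C@@H:7](C(NCCC2CCN(CC2)Cc2ccccc2)=O)[C@H:9]2[CH:6]=[CH:4][C@@H:2]1O2`. In kind, the step is a Diels-Alder reaction.

Start with the bookkeeping, as you would at the board. Which bonds have to form? Compare the two sides and you find C3-C2 and C7-C9, both between carbons. What becomes of the bonds next to them? The alkene bond C7-C3 falls to a single bond. In the furan ring, C2-C4 and C6-C9 each drop to a single bond, and C4-C6 becomes double. The furan oxygen is bonded to C2 and C9 on both sides. In the product it forms a bridge across a six-membered carbon ring.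

Now the neighbours. What sits on the reacting atoms? C7 carries the amide carbonyl, and from the amide nitrogen a two-carbon chain runs to a six-membered nitrogen ring with a benzyl group on its nitrogen. C3 carries a phenyl ring with a hydroxyl group next to the point of attachment. The two alkene carbons bear different groups. Does that difference show in the two new bonds at the transition state? And which partner gives up charge there? The source of the energies and coordinates is OrbMol v2 (a neural network potential). The potential stands in for ωB97M-V/def2-TZVPD. A small network trained on similar steps at the potential's target DFT level corrected geometries and energies alike.

Look at the new bonds: C3-C2 at the saddle, 2.14 Å, and C7-C9, 2.11 Å, are about the same. Set beside those lengths C3-C2 at 1.56 Å at the path's end and C7-C9 at 1.56 Å at the product end.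

For what comes next, GFN2-xTB provided charges and Wiberg bond orders. How far has each bond changed? The two new bonds have a bond order of 0.34 for C3-C2 in the transition structure and a bond order of 0.35 for C7-C9. The alkene bond shows a bond order of 1.41 for C7-C3. Inside the furan ring you find a bond order of 1.33 for C2-C4, a bond order of 1.54 for C4-C6 and a bond order of 1.32 for C6-C9. And the charge between the partners? The furan has given up electron density at the transition state, and the substrate has taken up electron density at the saddle point.

Now back to the opening question. For the energies, gas-phase electronic energy is meant, measured from the complex of the two partners. The computation shows a 23.5 kcal/mol barrier. Where does the step finish? The drawn product comes with a -12.6 kcal/mol reaction energy, from the first minimum to the last. The barrier starts from a single conformer and arrangement of the partners, and a lower one may exist. The carbonyl group on the alkene lies under the diene (endo), and the other approach is not told here.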